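`c1c[c:3](c(OC)cc1)[NH:4][C:1]([CH2:2]Oc1c2c(cccc2)ncn1)=[O:5]`

How high is the barrier to turning about the C1-N4 bond in this molecule? The structure is drawn here: `c1c[c:3](c(OC)cc1)[NH:4][C:1]([CH2:2]Oc1c2c(cccc2)ncn1)=[O:5]` The step is a rotation around the carbon-nitrogen bond in an N-aryl amide. N4 carries H4 and, through C3, a benzene ring with a methoxy group on the neighbouring ring carbon; C1 carries O5 and the methylene C2, whose oxygen leads on to a quinazoline. Both geometries and energies are those of the neural network potential OrbMol v2.

The forecaster began from the drawing, reading C3 and O5 on one side as the ordinary trans secondary anilide, and judged this form especially favoured: H4 could reach both the methoxy oxygen and the ether oxygen on C2 in a bifurcated internal hydrogen bond, while a ring hydrogen touched O5 weakly. Turning about C1-N4, the forecaster reasoned, broke the overlap between the nitrogen lone pair and the carbonyl and removed those contacts as well. Starting from the cost for a simple amide, the forecaster took a little off because the aryl group drew on the lone pair, added a little for the electron-withdrawing heteroaryloxy group on C2, and added more for the lost hydrogen bonds. The end form, with H4 beside O5, seemed clearly uphill, for the ring was pushed towards the methylene side and had to twist at a cost in conjugation, and the hydrogen bonds were gone. Some stabilisation through the quinazoline or through dipole effects seemed possible, though too little to cancel that cost. At the transition state the forecaster pictured C1-N4 stretching as it lost its partial double-bond character.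

The calculation then takes over. Barriers start from the starting minimum, in gas-phase electronic energy, where nothing else is named. It gives a barrier of 15.3 kcal/mol in electronic energy. The barrier is that of a single initial conformer. The guess of 19.0 kcal/mol for the barrier in electronic energy lay 3.7 kcal/mol too high. The same climb carries a free energy barrier of 14.8 kcal/mol at 298 K (low modes after Grimme). The profile also holds 12.5 kcal/mol in electronic energy for the reverse step. The potential aims to copy ωB97M-V in def2-TZVPD. The side of O5 is held by C3 at the start and by H4 at the end. The step ends 2.8 kcal/mol above its start in electronic energy. The forecast of 7.0 kcal/mol for end minus start in electronic energy was 4.2 kcal/mol too high. In free energy at 298 K the end lies at 2.6 kcal/mol against the start.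

The geometry along the path comes next. C1-N4 moves from 1.36 Å through 1.44 Å at the saddle to 1.37 Å. The guess of 1.44 Å for the axis at the saddle point met the computed value. The angle sum at N4 reads about 340° in the transition structure, against 359° at the start and 356° at the end. C1-O5 is 1.19 Å in the transition structure, against 1.21 Å at the start and 1.21 Å at the end. At the saddle point C1-C2 stands at 1.51 Å; it is 1.53 Å at the start and 1.53 Å at the end. The torsion angle O5-C1-N4-C3 passes from about 0° through -66° at the saddle point to about 170°. The dihedral angle O5-C1-N4-H4 reads 65° at the saddle point, against about 170° at the start and about 15° at the end. At the transition state both groups on N4 lean toward O5, one on each face of the carbonyl plane. The group joined through C3-N4 turns as well. Only one of the two ways over the top was computed.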